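`N#CCC[C:9](CCC#N)=[O+:1][O-:4].C[OH:8]>>C[O:8][C:9](CCC#N)(CCC#N)[O:1][OH:4]`

`N#CCC[C:9](CCC#N)=[O+:1][O-:4].[OH2:8]>>N#CCC[C:9](CCC#N)([O:1][OH:4])[OH:8]`

Taken from left to right as drawn, the one reaction is an addition of the O-H bond of a single water or alcohol molecule across a carbonyl oxide, computed in the gas phase and so is the other.

The single change between the two reactions is the group on O8: a methyl group in the methyl member, a hydrogen atom in the hydrogen member. The left-hand side of each holds the same carbonyl oxide, in which C9 carries two chains ending in cyano groups and a double bond to O1, while O1, formally positive, is joined to O4, formally negative. Beside it stands the partner that contains O8: methanol in the methyl member, water in the hydrogen member. The right-hand side of each is one neutral molecule. In both reactions C9-O8 forms, O4-H8 forms and O8-H8 breaks, and C9-O1 drops to a single bond. The formal charges on O1 and O4 are gone on the right-hand side, where the former H8 stands on O4. The varied group sits on O8 itself, an atom whose bonds change, on both sides of the reaction: O8 shares it with H8 on the left-hand side and with C9 on the right-hand side. The varied group is therefore one bond away from C9 in each product.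

The same structures, those optimised at B3LYP-D3(BJ)/def2-SVP, are used at both levels; a difference of 1.0 kcal/mol or less is too close to call; above that, the lower reaction energy is the more negative or less positive one; neither the kind of energy nor the medium changes: each number is an electronic reaction energy in the gas phase; a reaction energy is, for both members, the difference between the separate, relaxed molecules of the two sides, left-hand side subtracted from right-hand side.

For the reaction energy at B3LYP-D3(BJ)/def2-SVP the calculation returns -44.8 kcal/mol for the methyl member and -49.2 kcal/mol for the hydrogen member; the hydrogen member's reaction energy is the lower of the two, by 4.4 kcal/mol.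

The methyl member's reaction energy at ωB97M-V/def2-TZVP amounts to -44.4 kcal/mol, the hydrogen member's to -47.0 kcal/mol; the difference comes to 2.6 kcal/mol, and the lower value belongs to the hydrogen member.

On paper, the hydrogen member's reaction forwards and the methyl member's backwards add up to an exchange, whose energy is the hydrogen member's reaction energy less the methyl member's.

The step from B3LYP-D3(BJ)/def2-SVP to ωB97M-V/def2-TZVP changes the reaction energy of the methyl member by +0.4 kcal/mol and that of the hydrogen member by +2.2 kcal/mol; the difference was -4.4 kcal/mol and becomes -2.6 kcal/mol: a change of 1.8 kcal/mol.

From 95 reactions of this class 132 pairs were formed and counted: 1.2 kcal/mol is the median size of a difference's change, 1.4 kcal/mol that of a reaction energy's shift; in eight pairs out of ten the change is 1.9 kcal/mol or less; a lower member can be named at B3LYP-D3(BJ)/def2-SVP in 87 pairs: at ωB97M-V/def2-TZVP the same member is lower in 73, the other in 1, and the call is too close in 13; this pair is part of that count.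

If a further pair from the class is to be judged, no correction is applied: the difference at B3LYP-D3(BJ)/def2-SVP is taken over at ωB97M-V/def2-TZVP, and eight times out of ten that misses by 1.9 kcal/mol or less; the lower member stays the lower in 73 of 87 pairs that can be ranked; single reaction energies are shifted more, but less than twice as much: 1.4 kcal/mol against 1.2 kcal/mol in the median; agreement between the two settings is counted; the accuracy of either level is a separate matter.

For this pair the rule is off by 1.8 kcal/mol, a miss within the 1.9 kcal/mol that covers eight pairs in ten; at B3LYP-D3(BJ)/def2-SVP as at ωB97M-V/def2-TZVP, the lower reaction energy belongs to the hydrogen member.

How often such an estimate holds was counted on some computed cases of the class; for further cases it may hold less often.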